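`COC(=O)[C:1]#[N+:5][S-:2].CC[C:8]#[C:4]C(=O)OC`

We have two molecules on the board, so let us begin with what sits on each reacting atom. In the first molecule, C1 carries an ester group and is joined to N5 by a triple bond. N5 holds the formal positive charge and is joined to S2, which holds the formal negative charge. S2 has N5 as its one neighbour and carries no group of its own. In the second molecule, C8 and C4 are joined by a triple bond. C8 carries an ethyl group, and C4 carries an ester group, so the two ends of this triple bond bear different groups.

Written out with its labels, the step is `COC(=O)[C:1]#[N+:5][S-:2].CC[C:8]#[C:4]C(=O)OC>>CC[c:8]1[c:1](C(=O)OC)[n:5][s:2][c:4]1C(=O)OC`.

As drawn, from left to right, this step is a 1,3-dipolar cycloaddition of a nitrile sulfide to an alkyne.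

Now we read the right-hand side of the drawing. The product as drawn holds a five-membered ring. Walking around it, we pass C8, C1, N5, S2 and C4, and then we are back at C8. The ester groups stay on C1 and C4, and the ethyl group stays on C8. Two bonds form, C1-C8 and S2-C4. The drawing fixes the pairing: C1 meets C8, the carbon with the ethyl group, and S2 meets C4, the carbon with the ester group. C1-N5 and C8-C4 are drawn as triple bonds on the left, and both are ring bonds on the right.

Energies come next on the board: the level is B3LYP-D3(BJ)/def2-SVP in the gas phase and the energies are given in electronic energy, unless something else is named; a barrier is counted from the complex of the two partners. The bond orders are of Wiberg's kind, in the IAO basis.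

We put our finger on C1 and C8, and on S2 and C4. At 2% of the stretch of the path in which the bonds change the electronic energy at B3LYP-D3(BJ)/def2-SVP in the gas phase is 8.9 kcal/mol above the complex of the two partners, with C1-C8 at 2.78 Å (bond order 0.06), S2-C4 at 2.86 Å (0.08).

Where does the transition state lie? The transition state lies at 24% of the stretch of the path in which the bonds change. Judged by how far the bond changes have come, the transition state is early.

How high is that saddle point? The calculation gives a barrier in electronic energy above the complex of the two partners at B3LYP-D3(BJ)/def2-SVP in the gas phase that comes to 10.7 kcal/mol. Beside it stands a barrier in electronic energy above the complex of the two partners at ωB97M-V/def2-TZVP//B3LYP-D3(BJ)/def2-SVP in the gas phase that comes to 10.8 kcal/mol.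

Which of the two new bonds has come further at the saddle point? S2-C4 and C1-C8 are about equally far along at the transition state.

Do C1-C8 and S2-C4 change together or one after the other along the path? Along the path the bonds change in one stage. C1-C8 reaches half of its change at 52% of the stretch of the path in which the bonds change, and S2-C4 reaches half of its change at 51% of that stretch.

We return to the same two pairs of atoms, C1 with C8 and S2 with C4. At 74% of the stretch of the path in which the bonds change the electronic energy at B3LYP-D3(BJ)/def2-SVP in the gas phase is 30.7 kcal/mol below the complex of the two partners, with C1-C8 at 1.74 Å (bond order 0.95), S2-C4 at 2.10 Å (0.89). The point at 74% of that stretch is not the path's end: its energy stands 51.8 kcal/mol above the minimum at the product end of the path. The path as a whole has a -82.5 kcal/mol reaction energy in electronic energy between the minima at the two ends of the path at B3LYP-D3(BJ)/def2-SVP in the gas phase. With the geometries unchanged, a better level, ωB97M-V/def2-TZVP, gives this step a reaction energy of -93.4 kcal/mol.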